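Here is your step, and you start with what sits at the reacting atoms: `[N-:2]=[N+:7]=[O:3].CCC[CH:6]=[CH2:8]>>CCC[C@H:6]1[N:2]=[N:7][O:3][CH2:8]1`. As drawn, from left to right, this step is a 1,3-dipolar cycloaddition of nitrous oxide to an alkene. What do you see at the alkene? C6 carries a propyl chain and one hydrogen, while C8 is a methylene end with two hydrogens. And the other molecule? It is an open chain of three atoms, N2, N7 and O3, with a negative formal charge drawn on N2 and a positive one on N7. Which bonds must change? Two new bonds form, O3-C8 and N2-C6. O3-N7 drops to a single bond, and C8-C6 drops to a single bond. Where does that leave you? In the product, C6, N2, N7, O3 and C8 make up one ring, the formal charges are gone, and C6 is a stereocentre as drawn. One level serves throughout, B3LYP-D3(BJ)/def2-SVP, and the energies are electronic; each barrier stands above the separated molecules; the geometries are those optimised in the gas phase, and a solvent model enters by single-point energies on them. This step's barrier is 23.6 kcal/mol in a conductor-like polarizable continuum model of acetonitrile and 21.9 kcal/mol in the SMD (solvation model based on density) continuum model of acetonitrile; the shift with the change of model is -1.7 kcal/mol. With 284 steps of this class counted, the same change of model shifts the barrier by -1.5 kcal/mol in the median, and by -1.9 kcal/mol to -1.2 kcal/mol in eight of ten; this step belongs to those counted and lies within that span. Where a further step of this class comes in, the barrier in the SMD model of acetonitrile is estimated as the one in the conductor-like model of acetonitrile less 1.5 kcal/mol; the margin that goes with the estimate is 0.4 kcal/mol (so far does the span reach from its median); the margin is as wide as the shift scatters in the class and says nothing of a model's accuracy. On the present step 23.6 kcal/mol less 1.5 kcal/mol comes out at 22.1 kcal/mol, while the SMD model of acetonitrile gives 21.9 kcal/mol, a distance of 0.2 kcal/mol, inside the margin; the barrier in the conductor-like model of acetonitrile, left as it is, lies 1.7 kcal/mol from the value computed in the SMD model of acetonitrile.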